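`[CH:7]#[N+:5][CH2-:4].N#CC[CH:6]=[CH2:9]>>N#CC[C@@H:6]1[CH2:4][N:5]=[CH:7][CH2:9]1`

`[CH:7]#[N+:5][CH2-:4].C[Se][CH:6]=[CH2:9]>>C[Se][C@H:6]1[CH2:4][N:5]=[CH:7][CH2:9]1`

Taken from left to right as drawn, each of the two reactions is a 1,3-dipolar cycloaddition of a nitrile ylide to an alkene.

One group is changed between the two reactions: the cyanomethyl member has a cyanomethyl group on C6 of the alkene, and the methylseleno member has a methylseleno group on that carbon. The cyanomethyl group is bonded to C6 through its methylene carbon, the methylseleno group through selenium. On the left-hand side of each reaction stand two molecules: the nitrile ylide, a chain of C7, N5 and C4, and the alkene, with its double bond C9-C6. On the right-hand side of each stands one molecule, a five-membered ring with one nitrogen atom and a carbon-nitrogen double bond. In both reactions the right-hand side has two new bonds, C7-C9 and C4-C6. C9-C6 drops to a single bond, the carbon-nitrogen triple bond of the ylide is drawn as a double bond in the ring, and the formal charges of the ylide are lost. On both sides the changed group stands directly on C6, an atom whose bonds change; in the ring C6 is the carbon joined to C4 and C9.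

Neither the kind of energy nor the medium changes: each number is an electronic reaction energy in the gas phase; either member's reaction energy is a difference between the separate, relaxed molecules of the two sides: right-hand side less left-hand side; the structures of reactants and products were optimised once, at B3LYP-D3(BJ)/def2-SVP, and both levels use them; which member has the lower, that is the more negative, reaction energy is said only for differences above 1.0 kcal/mol.

The cyanomethyl member's reaction energy at B3LYP/def2-SVP amounts to -65.6 kcal/mol, the methylseleno member's to -63.5 kcal/mol: the cyanomethyl member is lower in reaction energy by 2.1 kcal/mol.

The reaction energies at B3LYP-D3(BJ)/def2-SVP are -71.3 kcal/mol (the cyanomethyl member) and -70.4 kcal/mol (the methylseleno member); with a difference of 0.9 kcal/mol no lower member is named.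

On paper, the methylseleno member's reaction forwards and the cyanomethyl member's backwards add up to an exchange, whose energy is the methylseleno member's reaction energy less the cyanomethyl member's.

Between B3LYP/def2-SVP and B3LYP-D3(BJ)/def2-SVP the shifts in reaction energy are -5.7 kcal/mol for the cyanomethyl member, -6.9 kcal/mol for the methylseleno member; with its sign, the difference is +2.1 kcal/mol before and +0.9 kcal/mol after the change, 1.2 kcal/mol apart.

From 315 reactions of this class 328 pairs were formed and counted: by size, reaction energies shift by 7.4 kcal/mol in the median and differences change by 0.7 kcal/mol; eight in ten differences change by no more than 1.3 kcal/mol; a lower member can be named at B3LYP/def2-SVP in 192 pairs: at B3LYP-D3(BJ)/def2-SVP the same member is lower in 170, the other in 2, and the call is too close in 20; this pair is one of the pairs counted for the class.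

If a pair is a new one of this class, the difference at B3LYP-D3(BJ)/def2-SVP can be put equal to the one at B3LYP/def2-SVP, a rule that is off by 1.3 kcal/mol or less eight times out of ten; the ranking is kept in 170 of 192 ranked pairs; one reaction energy alone shifts by 7.4 kcal/mol in the median, at least double the 0.7 kcal/mol of a difference; the 1.3 kcal/mol reflects how the differences scatter, not how accurate either level is.

Held against that rule, this pair's difference changes by 1.2 kcal/mol, within the rule's 1.3 kcal/mol; the ranking that can be given at B3LYP/def2-SVP, with the cyanomethyl member lower, is too close to call at B3LYP-D3(BJ)/def2-SVP.

How often such an estimate holds was counted on some computed cases of the class; for further cases it may hold less often.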